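In `CC(C)/[CH:9]=[S+:7]/[O-:8].C/[CH:3]=[CH:1]\C=O>>CC(C)[C@H:9]1[S:7][O:8][C@H:3](C)[C@@H:1]1C=O`, C9-C1 and O8-C3 are the new bonds, C9-S7 drops to a single bond, and C1-C3 drops to a single bond. The step drawn here, read from left to right, is a 1,3-dipolar cycloaddition of a sulfine (a thiocarbonyl oxide) to an alkene.

What does the sulfine bring to the step? In `CC(C)/[CH:9]=[S+:7]/[O-:8]`, three atoms in a row take part: C9, S7 and O8. C9 is double-bonded to S7 and carries one hydrogen and an isopropyl group. S7 bears the formal positive charge and has no substituent beyond C9 and O8. O8 stands at the end of the chain and bears the formal negative charge. The two ends of this three-atom unit are C9 and O8, and these are the atoms that take up the new bonds.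

What does the alkene bring? In `C/[CH:3]=[CH:1]\C=O`, the double bond runs between C1 and C3. C3 carries a methyl group and one hydrogen. C1 carries one hydrogen and an aldehyde group, so a carbonyl group stands directly next to the reacting double bond. The methyl group and the aldehyde group are drawn cis across C1-C3.

Which end meets which? C9 joins C1, the alkene carbon with the aldehyde group, and O8 joins C3, the alkene carbon with the methyl group. At the saddle point the reacting atoms C9, S7, O8, C3 and C1 form a ring of five atoms, and this transition state is exo, with the aldehyde's carbonyl group s-trans to the reacting double bond C1-C3.

What stands at the end of the step? The product `CC(C)[C@H:9]1[S:7][O:8][C@H:3](C)[C@@H:1]1C=O` has a saturated five-membered ring that runs C9, S7, O8, C3, C1 and back to C9. Sulfur and oxygen are neighbours in this ring. S7 now has two single bonds, to C9 and O8, and carries no formal charge. S7-O8 is drawn as a single bond on both sides of the arrow. C9 keeps its isopropyl group, C3 its methyl group and C1 its aldehyde group, each beside one hydrogen, and these three ring carbons are drawn as stereocentres.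

At B3LYP-D3(BJ)/def2-SVP in the gas phase: electronic energies, counted from the complex of the two partners; a bond's progress is the share made of its change in Wiberg bond order between the path's two ends. 13.8 kcal/mol is the barrier, -31.4 kcal/mol the reaction energy. The saddle point has C9-C1 at 2.34 Å (bond order 0.31) and O8-C3 at 1.99 Å (bond order 0.41). At the saddle point the two forming bonds have come 37% of their way on the mean; its class, 299 steps computed alike, has a median of 37%, with eight of ten from 33% to 39%: this step lies inside that span. Halved at the median of their reaction energies, -30.6 kcal/mol, these steps show a median of 36% at the saddle points of the more downhill half and of 38% in the other half: in this class the bonds have come less far at the saddle points of the more downhill steps; this step is of the more downhill half. Three classes computed alike, in the order of their median reaction energies, each with that median and with the median of how far the bonds have come at its saddle points: a 1,3-dipolar cycloaddition of an azomethine imine to an alkyne, 57 steps: -58.7 kcal/mol, 24%; this step's class, 299 steps: -30.6 kcal/mol, 37%; a Nazarov cyclisation, 34 steps: -2.8 kcal/mol, 45%. Within 4 points of the median of this step's class: there lie eight of ten or more of its steps, and so much a next step of the class has to allow for; less far the more downhill that next step is. Oxidised sulfur needs a larger basis than def2-SVP. With the geometries unchanged, a better level, ωB97M-V/def2-TZVP, gives this step a barrier of 21.4 kcal/mol and a reaction energy of -28.4 kcal/mol. At ωB97M-V/def2-TZVP the median reaction energy for this step's class would be about -27 kcal/mol in place of -30.6 kcal/mol.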